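Two bonds have to be made in `CC(=O)[C:9](C)=[N+:4]=[N-:1].C[CH:2]=[S:8]>>CC(=O)[C@:9]1(C)[N:4]=[N:1][C@@H:2](C)[S:8]1`: C9-S8 and N1-C2. On the way, C9-N4 drops to a single bond, and S8-C2 drops to a single bond as well. C9 carries a methyl group and the non-reacting carbonyl group, and C2 carries a methyl group. Once C9 is joined to S8 and N1 to C2, the product has a five-membered ring of C9, N4, N1, C2 and S8. The step drawn here, read from left to right, is a 1,3-dipolar cycloaddition of a diazo compound to a thiocarbonyl group.

What shape does the saddle point of this step have? Its reacting atoms form a ring of five atoms, and it is s-cis: the non-reacting carbonyl group on C9 has its oxygen on the same side of its bond to C9 as the double bond C9-N4. The saddle point and the minima on both sides were optimised at B3LYP-D3(BJ)/def2-SVP in the gas phase, and every other level here is a single point on those structures.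

That leaves three open questions. How high is the barrier at each level? What reaction energy does each level give? How large is each shift against the level of the optimisation?

One convention serves from here on: unless the sentence names something else, read every energy as electronic energy at B3LYP-D3(BJ)/def2-SVP in the gas phase and every barrier as measured from the separated molecules. The step then has a barrier of 3.6 kcal/mol above the separated molecules, in electronic energy at B3LYP-D3(BJ)/def2-SVP in the gas phase.

The single points come one functional after another, and within a functional one basis set after another. The opening single point yields a barrier of 11.8 kcal/mol above the separated molecules, in electronic energy at B3LYP/6-31G(d)//B3LYP-D3(BJ)/def2-SVP in the gas phase. Next stands a barrier of 6.3 kcal/mol above the separated molecules, in electronic energy at B3LYP-D3(BJ)/def2-TZVP//B3LYP-D3(BJ)/def2-SVP in the gas phase. Another functional brings a barrier of 4.6 kcal/mol above the separated molecules, in electronic energy at PBE0-D3(BJ)/def2-TZVP//B3LYP-D3(BJ)/def2-SVP in the gas phase. The last functional brings a barrier of 6.7 kcal/mol above the separated molecules, in electronic energy at ωB97X-D/def2-SVP//B3LYP-D3(BJ)/def2-SVP in the gas phase. Its second basis set brings a barrier of 7.6 kcal/mol above the separated molecules, in electronic energy at ωB97X-D/6-311+G(d,p)//B3LYP-D3(BJ)/def2-SVP in the gas phase.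

Now the reaction energies, in the same order. The step comes with a reaction energy that comes to -25.5 kcal/mol between the separate, relaxed molecules of the two sides, in electronic energy at B3LYP-D3(BJ)/def2-SVP in the gas phase. The opening single point yields a reaction energy that comes to -18.5 kcal/mol between the separate, relaxed molecules of the two sides, in electronic energy at B3LYP/6-31G(d)//B3LYP-D3(BJ)/def2-SVP in the gas phase. Next stands a reaction energy that comes to -21.7 kcal/mol between the separate, relaxed molecules of the two sides, in electronic energy at B3LYP-D3(BJ)/def2-TZVP//B3LYP-D3(BJ)/def2-SVP in the gas phase. Another functional brings a reaction energy that comes to -30.4 kcal/mol between the separate, relaxed molecules of the two sides, in electronic energy at PBE0-D3(BJ)/def2-TZVP//B3LYP-D3(BJ)/def2-SVP in the gas phase. The last functional brings a reaction energy that comes to -30.2 kcal/mol between the separate, relaxed molecules of the two sides, in electronic energy at ωB97X-D/def2-SVP//B3LYP-D3(BJ)/def2-SVP in the gas phase. Its second basis set brings a reaction energy that comes to -29.3 kcal/mol between the separate, relaxed molecules of the two sides, in electronic energy at ωB97X-D/6-311+G(d,p)//B3LYP-D3(BJ)/def2-SVP in the gas phase.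

How large are the shifts in the barrier? In the same order of levels, going from B3LYP-D3(BJ)/def2-SVP to B3LYP/6-31G(d)//B3LYP-D3(BJ)/def2-SVP, in electronic energy in the gas phase, raises the barrier, counted from the separated molecules, by 8.2 kcal/mol. Next, going from B3LYP-D3(BJ)/def2-SVP to B3LYP-D3(BJ)/def2-TZVP//B3LYP-D3(BJ)/def2-SVP, in electronic energy in the gas phase, raises the barrier, counted from the separated molecules, by 2.7 kcal/mol. For the last functional, going from B3LYP-D3(BJ)/def2-SVP to ωB97X-D/def2-SVP//B3LYP-D3(BJ)/def2-SVP, in electronic energy in the gas phase, raises the barrier, counted from the separated molecules, by 3.1 kcal/mol. With its second basis set, going from B3LYP-D3(BJ)/def2-SVP to ωB97X-D/6-311+G(d,p)//B3LYP-D3(BJ)/def2-SVP, in electronic energy in the gas phase, raises the barrier, counted from the separated molecules, by 4.0 kcal/mol.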